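How close can someone come to this barrier and these bond lengths from the structures alone?

Good question, so let us take it patiently. We begin with what the forecaster could see. It had the structures and the list of bonds that change, and it had no number from the calculation. Here is the step as drawn: `c1(-c2ccccc2)c2c(ccc1)O[C@H](CO2)[C@H]1[N:9](C)CCC1.[Br:3][CH2:2]c1ccc(cc1)F>>C[N@@+:9]1([CH2:2]c2ccc(F)cc2)CCC[C@H]1[C@H]1COc2c(cccc2-c2ccccc2)O1.[Br-:3]`. The drawing shows a halide displacement at carbon by a tertiary amine. N9 is the ring nitrogen of the substrate and bears a methyl group. C2 is the methylene carbon of the fluorobenzyl bromide and bears Br3. N9-C2 forms and C2-Br3 breaks. The product side has a positive charge on N9 and a separate bromide ion.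

Now follow its reasoning, as you might try it yourself. The forecaster reasoned that two neutral molecules become a pair of ions here, and that this charge separation would carry an intrinsic cost. It thought bromide a good leaving group. It expected the ring next to C2 to help at the saddle point. It also expected some penalty from the methyl group and the branched ring carbon beside N9. The forecaster argued that joining two molecules into one should add a further free-energy cost at the standard state. For the geometry, the forecaster expected C2-Br3 to be stretched at the transition state. It reasoned that bromide would have to stay close enough to limit the charge separation. It expected N9-C2 to be clearly longer than the final bond.

Now we can open the calculation. Both energies and geometries were produced by OrbMol v2 (a neural network potential). The zero is the isolated molecules, in gas-phase free energy (298 K and 1 atm, low modes treated after Grimme), where nothing else is named. This step has a 33.0 kcal/mol barrier. The blind forecast of 27.0 kcal/mol for the barrier ended up 6.0 kcal/mol too low. The path started from a single initial conformer.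

Next, the look of the transition state. GFN2-xTB provided charges and Wiberg bond orders. Around C2 the calculation yields an angle N9-C2-Br3 of 162° at the saddle point. How far have the two bonds changed? The optimised structure shows an N9-C2 bond order of 0.36 in the transition structure beside a C2-Br3 bond order of 0.44. As for the charges, the substrate has given up charge at the transition state, and the fluorobenzyl bromide has taken up charge at the saddle point.

Now the lengths, one bond at a time. For the bond to bromine, the computed structures have C2-Br3 measuring 1.96 Å at the reactant end of the path and a C2-Br3 distance of 2.58 Å at the saddle. The forecast of 2.48 Å for C2-Br3 was 0.10 Å too short. Then the new bond, where we have N9-C2 at 1.52 Å at the end of the path and an N9-C2 distance of 1.97 Å in the transition structure. The guess of 2.08 Å for N9-C2 turned out 0.11 Å too long. The potential stands in for ωB97M-V with def2-TZVPD.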